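Which bonds have to be made and broken between the labelled atoms in `[CH:9]#[N+:5][NH-:2].CC[N:1]=[C:4](C)C>>CC[N:1]1[CH:9]=[N:5][NH:2][C:4]1(C)C`?

As drawn, from left to right, this step is a 1,3-dipolar cycloaddition of a nitrile imine to an imine.

Two bonds have to be made, C9-N1 and N2-C4, and no bond is broken outright. C9-N5 is a triple bond on the left and a double bond on the right, and N1-C4 drops to a single bond. The left side holds two molecules. In the nitrile imine `[CH:9]#[N+:5][NH-:2]`, C9 carries one hydrogen and N5 bears the formal positive charge; N5 is joined to N2, which carries one hydrogen and the formal negative charge. In the imine `CC[N:1]=[C:4](C)C`, N1 bears an ethyl group and C4 bears two methyl groups. The right side holds one molecule, `CC[N:1]1[CH:9]=[N:5][NH:2][C:4]1(C)C`, a five-membered ring that runs N1, C9, N5, N2, C4 and carries no formal charge.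

Each reaction energy is taken between the separate, relaxed molecules of the two sides; the geometries come from B3LYP-D3(BJ)/def2-SVP and stay the same at both levels; the energies are electronic, in the gas phase. At M06-2X/def2-TZVP this step's reaction energy is -60.8 kcal/mol; at ωB97M-V/def2-TZVP it is -63.2 kcal/mol: a shift of -2.4 kcal/mol. Over 49 counted steps of this class, the shift has its median at -2.6 kcal/mol; -3.2 kcal/mol to -1.9 kcal/mol holds eight of ten; this step is among those counted and lies inside that span. As to a further step of the class, the class's rule gives that step's reaction energy at ωB97M-V/def2-TZVP as the one at M06-2X/def2-TZVP less 2.6 kcal/mol, allowing 0.7 kcal/mol, that span's farthest reach from its median; the margin tells how well the one level can stand in for the other in this class, not how accurate either is. For this step the rule yields -60.8 kcal/mol less 2.6 kcal/mol, that is -63.4 kcal/mol; the value computed at ωB97M-V/def2-TZVP is -63.2 kcal/mol; the difference, 0.2 kcal/mol, is inside the margin.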